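What the forecaster could see: the two reactant structures, the bonds that change and the question asked. What it could not see: any number from the calculation.

The reaction as drawn is `Cc1ccccc1C(=O)c1c(C)nn(-c2ccccc2)[c:9]1[O-:4].[CH3:1][Br:7]>>Cc1ccccc1C(=O)c1c(C)nn(-c2ccccc2)[c:9]1[O:4][CH3:1].[Br-:7]`.

The drawing shows an SN2 attack on an alkyl halide by an aryloxide.

The substrate has a five-membered ring with two adjacent nitrogens. O4 sits on the ring atom C9 and carries the negative charge. The ring carbon next to C9 bears the ketone group with its methyl-substituted aryl ring. C1 is the methyl carbon of the bromomethane and is bonded to Br7. Across the drawing, O4-C1 forms and C1-Br7 breaks.

The forecaster reasoned that the charge on O4 would be spread through the ring and into the neighbouring carbonyl. It expected part of that stabilization to be given up as charge moved onto the forming bond. The forecaster concluded that this anion would be a considerably weaker nucleophile than a simple phenoxide. It thought that contacts of the methyl hydrogens with both oxygens would raise the barrier a little further. The forecaster concluded that the barrier would stand above that of a localized oxygen anion. Bromide should be a good leaving group, and the forecaster expected the ether formation to release only a moderate amount of energy. The forecaster inferred that the transition state would have the carbon-bromine bond stretched and the forming oxygen-carbon bond long.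

Now the calculation.

OrbMol v2 (a neural network potential) provided both geometries and energies.

For the energy question, gas-phase electronic energy is meant, measured from the complex of the two partners, unless noted.

The computation shows a 19.8 kcal/mol barrier. The path was traced from one starting conformer.

The blind forecast of 15.0 kcal/mol for the barrier came out 4.8 kcal/mol too low.

Next, the geometry and bonding of the saddle point. The charges and the Wiberg bond orders are those of GFN2-xTB.

The optimised structure has an angle O4-C1-Br7 of 178° in the transition state. The two bonds drawn as changing carry an O4-C1 bond order of 0.44 at the saddle and a C1-Br7 bond order of 0.43. On the ring side of the oxygen there is a C9-O4 bond order of 1.31.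

The bond to the methyl carbon shows an O4-C1 length of 1.46 Å in the path's last minimum, against O4-C1 at 1.88 Å in the transition structure.

The guess of 1.97 Å for O4-C1 came out 0.09 Å too long.

Over on the bromine side, the computed structures have C1-Br7 at 1.96 Å at the reactant end and C1-Br7 at 2.53 Å at the saddle.

The forecast of 2.37 Å for C1-Br7 lay 0.16 Å too short. The potential mimics ωB97M-V in def2-TZVPD.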